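Question: how high is the barrier of the step `c1(C[C:7](=[CH2:9])c2ccccc2OC(C)=O)ccc(c(c1)OC)OC.[N:6](C)([CH2:4])C>>c1cc(cc(c1OC)OC)C[C:7](c1ccccc1OC(=O)C)[CH2:9][CH2:4][N:6](C)C`, and which values can the word "barrier" stand for here?

Answer: start with the groups on the reacting atoms. In the substrate, C7 and C9 are joined by the drawn double bond. C9 is a terminal methylene carbon. C7 bears two groups: a benzene ring with an acetyl ester oxygen on the neighbouring ring carbon, and a methylene linked to a dimethoxyphenyl ring. In the dimethylaminomethyl radical, C4 is a methylene carbon bonded to N6, and N6 bears two methyl groups. Between the two sides of the drawing, C9-C4 forms and C9-C7 drops to a single bond. In the product, the radical centre stands on C7.

The step is an attack of a carbon radical on the methylene end of a vinyl arene.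

How high is the saddle point of this step? In which kind of energy is that height quoted, and from which zero?

For every energy below, barriers start from the separated molecules, in gas-phase electronic energy, unless noted. OrbMol v2 (a neural network potential) supplied the geometries and energies. For the addition of C4 to C9 the calculation finds a barrier of 2.7 kcal/mol in electronic energy above the separate molecules. The path began from a single starting conformer.

What happens to that value in the next kind of energy available, free energy? The treatment of low modes after Grimme gives each vibration an entropy between that of a harmonic oscillator and that of a free rotor, the softer the vibration, the closer to the rotor, while zero-point energy and enthalpy stay harmonic. The barrier measured from the isolated molecules grows by 14.3 kcal/mol as free energy (298 K and 1 atm, low modes after Grimme) takes the place of electronic energy. The same saddle point now carries a barrier of 17.0 kcal/mol in free energy above the isolated molecules.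

From where is the barrier counted? The two partners offer a second zero, where they lie together as one species. The calculation returns a barrier of 8.6 kcal/mol in electronic energy above the complex of both partners. The electronic barrier is 5.9 kcal/mol higher from the two partners' complex than from the isolated molecules. The corresponding free-energy figure is a barrier of 10.2 kcal/mol in free energy above the two partners' complex.

Where does the step lead? This step has a reaction energy that comes to -17.7 kcal/mol in electronic energy from the first minimum to the last (counted from the reactants' complex, not from the separate molecules). The potential was built to copy ωB97M-V with def2-TZVPD. To match DFT on like steps, the energy of the separated reactants was raised by four tenths of a kcal/mol.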